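Look at the labels in `CC(=O)/[CH:9]=[N+:5](/C)[O-:1].CCC[C:4]#[C:2]C>>CCC[C:4]1=[C:2](C)[C@H:9](C(C)=O)[N:5](C)[O:1]1`: the bonds to make are C9-C2 and O1-C4. C9 carries the carbonyl group and is double-bonded to N5, while C2 is the alkyne carbon that bears the methyl group. C4 is the alkyne carbon at the head of the propyl chain, and O1 is the oxygen on N5. As drawn, no bond is broken outright: C9-N5 drops to a single bond, and C2-C4, drawn triple on the left, is drawn double on the right. The new ring on the right holds five atoms: O1, C4, C2, C9 and N5.

As drawn, from left to right, this step is a 1,3-dipolar cycloaddition of a nitrone to an alkyne.

Anyone planning this reaction has plain questions. How high is the barrier, and how much energy does the reaction give off? And how far does each number differ from one level of theory to another?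

The saddle point and the minima on both sides were optimised at B3LYP-D3(BJ)/def2-SVP, and at that saddle point the reacting atoms form a ring of five atoms. Every other level here is a single point on those geometries, so only the energy is new each time.

Energies are given in electronic energy at B3LYP-D3(BJ)/def2-SVP in the gas phase and a barrier is counted from the separated molecules, unless something else is named. For the step as drawn, the calculation gives an 8.3 kcal/mol barrier above the separated molecules, in electronic energy at B3LYP-D3(BJ)/def2-SVP in the gas phase. Product against reactants comes to a -47.6 kcal/mol reaction energy between the separate, relaxed molecules of the two sides, in electronic energy at B3LYP-D3(BJ)/def2-SVP in the gas phase.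

Now the single points, one name at a time, and within a name one basis set after the other. Begin with the pair of levels that share a name and differ in basis set. The saddle point here carries an 11.8 kcal/mol barrier above the separated molecules, in electronic energy at M06-2X/6-311+G(d,p)//B3LYP-D3(BJ)/def2-SVP in the gas phase. Product against reactants comes to a -49.2 kcal/mol reaction energy between the separate, relaxed molecules of the two sides, in electronic energy at M06-2X/6-311+G(d,p)//B3LYP-D3(BJ)/def2-SVP in the gas phase. Set against B3LYP-D3(BJ)/def2-SVP, M06-2X/6-311+G(d,p)//B3LYP-D3(BJ)/def2-SVP raises the barrier, counted from the separated molecules, by 3.5 kcal/mol; both barriers are in electronic energy in the gas phase.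

What does the other basis set of that pair give? The saddle point carries a 14.1 kcal/mol barrier above the separated molecules, in electronic energy at M06-2X/def2-TZVP//B3LYP-D3(BJ)/def2-SVP in the gas phase. For the whole reaction, the figure is a -47.0 kcal/mol reaction energy between the separate, relaxed molecules of the two sides, in electronic energy at M06-2X/def2-TZVP//B3LYP-D3(BJ)/def2-SVP in the gas phase. Set against B3LYP-D3(BJ)/def2-SVP, M06-2X/def2-TZVP//B3LYP-D3(BJ)/def2-SVP raises the barrier, counted from the separated molecules, by 5.8 kcal/mol; both barriers are in electronic energy in the gas phase.

A second pair of levels is built the same way, with one name and two basis sets. Its opening figure for the saddle point is a 13.5 kcal/mol barrier above the separated molecules, in electronic energy at ωB97X-D/6-311+G(d,p)//B3LYP-D3(BJ)/def2-SVP in the gas phase. Product against reactants comes to a -48.7 kcal/mol reaction energy between the separate, relaxed molecules of the two sides, in electronic energy at ωB97X-D/6-311+G(d,p)//B3LYP-D3(BJ)/def2-SVP in the gas phase. Set against B3LYP-D3(BJ)/def2-SVP, ωB97X-D/6-311+G(d,p)//B3LYP-D3(BJ)/def2-SVP raises the barrier, counted from the separated molecules, by 5.2 kcal/mol; both barriers are in electronic energy in the gas phase.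

Swap the basis set within this pair, and the saddle point carries a 15.6 kcal/mol barrier above the separated molecules, in electronic energy at ωB97X-D/def2-TZVP//B3LYP-D3(BJ)/def2-SVP in the gas phase. The whole reaction stands at a -47.4 kcal/mol reaction energy between the separate, relaxed molecules of the two sides, in electronic energy at ωB97X-D/def2-TZVP//B3LYP-D3(BJ)/def2-SVP in the gas phase. Set against B3LYP-D3(BJ)/def2-SVP, ωB97X-D/def2-TZVP//B3LYP-D3(BJ)/def2-SVP raises the barrier, counted from the separated molecules, by 7.3 kcal/mol; both barriers are in electronic energy in the gas phase.

One name remains, with a single basis set. Its figure for the saddle point is a 12.3 kcal/mol barrier above the separated molecules, in electronic energy at ωB97M-V/def2-TZVP//B3LYP-D3(BJ)/def2-SVP in the gas phase. Product against reactants comes to a -50.7 kcal/mol reaction energy between the separate, relaxed molecules of the two sides, in electronic energy at ωB97M-V/def2-TZVP//B3LYP-D3(BJ)/def2-SVP in the gas phase. Set against B3LYP-D3(BJ)/def2-SVP, ωB97M-V/def2-TZVP//B3LYP-D3(BJ)/def2-SVP raises the barrier, counted from the separated molecules, by 4.0 kcal/mol; both barriers are in electronic energy in the gas phase.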